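Let's begin at the reactant end of the path, before any bond has started to change. Here is the whole step as drawn, with labels on the reacting atoms: `CS(=O)(=O)[N:7]=[N+:8]=[N-:1].CC(=O)[C:6]#[CH:5]>>CC(=O)[c:6]1[n:1][n:8][n:7](S(C)(=O)=O)[cH:5]1`. Read the left side with me. You have two molecules. One is an azide: a chain of three nitrogens, N7, N8 and N1, with the methylsulfonyl group on N7, a formal plus charge on N8 and a formal minus charge on N1. The other is an alkyne: C5 and C6 joined by a triple bond, with a hydrogen on C5 and an acetyl group on C6.

As drawn, from left to right, this step is a 1,3-dipolar cycloaddition of an azide to an alkyne.

Now read the right side. The three nitrogens and the two carbons stand in a ring of five atoms, in the order N7, N8, N1, C6, C5. You can see which new bonds you need: N7-C5 forms, and N1-C6 forms. Notice where N8 is: in the middle of the chain, with no new bond to carbon, while each of its neighbours takes one. The methylsulfonyl group stays on N7, now a ring nitrogen beside C5, the carbon with the hydrogen. The acetyl group stays on C6, which is now bonded to N1. The C5-C6 link, drawn triple on the left, stands inside the ring on the right.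

You need two conventions for the walk along the path. From here on, unless something else is named, barriers are counted from the complex of the two partners and given in electronic energy, in the gas phase, at B3LYP-D3(BJ)/def2-SVP. Also, bond orders are Wiberg bond orders in the IAO basis.

What do the distances N7-C5 and N1-C6 look like on the climb? At 25% of the stretch of the path in which the bonds change, the electronic energy at B3LYP-D3(BJ)/def2-SVP in the gas phase is 19.3 kcal/mol above the complex of the two partners, with N7-C5 at 2.12 Å (bond order 0.27), N1-C6 at 2.36 Å (0.20).

Where along the way does the transition state lie? The transition state is reached at 30% of the stretch of the path in which the bonds change.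

How high is it? The calculation gives a 19.6 kcal/mol barrier at B3LYP-D3(BJ)/def2-SVP in the gas phase, in electronic energy, above the complex of the two partners, next to a 20.7 kcal/mol barrier at ωB97M-V/def2-TZVP//B3LYP-D3(BJ)/def2-SVP in the gas phase, in electronic energy, above the complex of the two partners.

Is this transition state early or late? At the transition state the two forming bonds stand, on average, at 23% of their change in bond order; under 40% counts as early and over 60% as late, so it is early; the per cent of the stretch measures something else, the place on the way.

Along the path the bonds change in one stage.

And what has become of N7-C5 and N1-C6 past the transition state? At 77% of the stretch of the path in which the bonds change, the electronic energy at B3LYP-D3(BJ)/def2-SVP in the gas phase is 19.4 kcal/mol below the complex of the two partners, with N7-C5 at 1.53 Å (bond order 1.00), N1-C6 at 1.73 Å (0.92).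

The point at 77% of that stretch is not the path's end: its energy stands 46.3 kcal/mol above the minimum at the product end of the path.

For the whole step, the calculation gives a -65.7 kcal/mol reaction energy at B3LYP-D3(BJ)/def2-SVP in the gas phase, in electronic energy, between the minima at the two ends of the path.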